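`C/[N+:2]([CH2-:5])=[CH:4]/C.C[C:1]#[C:8]Br`

Look at the ring in which the bonds change: C5, N2, C4, C8 and C1, five atoms that make up the cycle at the transition state. To keep the names straight, partner A is `[CH2-:5]/[N+:2](C)=[CH:4]\C`, which bears N2, C4 and C5, and partner B is `C[C:1]#[C:8]Br`, which bears C1 and C8. Read partner A as drawn: N2 carries the formal positive charge and a methyl group, C5 is a methylene end with the formal negative charge, and C4 carries a hydrogen and a methyl group. In partner B, the triple bond joins C1, which holds a methyl group, to C8, which holds the bromine.

What has to happen? C4-C8 forms and C5-C1 forms, and that closes the ring. The drawn double bond C4-N2 drops to a single bond, and the drawn triple bond C8-C1 becomes the double bond of the product.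

Which partner hands over the electrons? That question calls for orbital energies, and with them comes a word on the convention: the level is B3LYP-D3(BJ)/def2-SVP in the gas phase and the energies are given in free energy (low modes after Grimme, 1 M), unless something else is named; a barrier is counted from the complex of the two partners. Compare the frontier orbitals in both directions: the gap from the HOMO of partner A to the LUMO of partner B, 4.4 eV, is smaller than the gap from the HOMO of partner B to the LUMO of partner A, 7.1 eV.

Now to the saddle point itself. How close have the two pairs of carbon atoms come? In the optimised structure, C5-C1 at the transition state, 2.68 Å, is longer than C4-C8, 2.50 Å. Does that difference in distance mean that one bond has come further than the other? For this you need a measure of bonding, and here the bond orders are of Wiberg's kind, in the IAO basis and the charges are IAO charges. By that measure, at the transition state, C4-C8 and C5-C1 are about equally far along. The calculation also returns a synchronicity of 0.94 at the transition state. And how much of the bonding is there at all? You find that the two forming bonds have made 17% of their change in bond order on average at the transition state. Where between reactant and product does that leave you? In the calculation, the saddle point is early, and the path runs in one stage.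

Only now do you ask about the height of the path. How high is the climb? The computed answer is a barrier of 7.6 kcal/mol in free energy (low modes after Grimme, 1 M) above the complex of the two partners at B3LYP-D3(BJ)/def2-SVP in the gas phase. And where does the step end? The closed ring comes with a reaction energy of -76.8 kcal/mol in free energy (low modes after Grimme, 1 M) between the minima at the two ends of the path at B3LYP-D3(BJ)/def2-SVP in the gas phase.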